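The bonds to be made and broken can be named from the labelled reaction `CCC(=O)[N-:2][N+:7](C)=[CH2:3].C[C:5]#[C:4]C=O>>CCC(=O)[N:2]1[N:7](C)[CH2:3][C:5](C)=[C:4]1C=O`. As drawn, from left to right, this step is a 1,3-dipolar cycloaddition of an azomethine imine to an alkyne. Two bonds form: C3-C5 and N2-C4. In the same step, C3-N7 drops to a single bond and C5-C4 drops from a triple to a double bond. The azomethine imine `[CH2:3]=[N+:7](C)[N-:2]C(=O)CC` contributes a chain of three atoms: C3, N7 and N2. C3 is a methylene end, doubly bonded to N7. N7 bears a methyl group and the formal positive charge, while N2 bears a propanoyl group and the formal negative charge. In the alkyne `C[C:5]#[C:4]C=O`, the carbon that takes up the nitrogen, C4, bears a formyl group, and the carbon that takes up the methylene carbon, C5, bears a methyl group. The product `CCC(=O)[N:2]1[C:4](C=O)=[C:5](C)[CH2:3][N:7]1C` has a five-membered ring of N2, N7, C3, C5 and C4 and is drawn with no formal charges. The geometries are those optimised in the gas phase, and a solvent model enters by single-point energies on them; each barrier stands above the separated molecules; the level is B3LYP-D3(BJ)/def2-SVP throughout, and the kind of energy is electronic. For this step the calculation gives a barrier of 4.6 kcal/mol in the gas phase and of 6.3 kcal/mol in a conductor-like polarizable continuum model of acetonitrile; that makes a shift of +1.7 kcal/mol. Across the 187 steps counted in this class, the shifts centre on a median of +3.1 kcal/mol, with eight of ten inside +1.7 kcal/mol to +5.7 kcal/mol; this step, itself counted, lies at the lower edge of that span. Where a further step of this class comes in, the estimate of the barrier in the conductor-like model of acetonitrile is the value in the gas phase plus 3.1 kcal/mol; the margin that goes with the estimate is 2.6 kcal/mol (so far does the span reach from its median); the margin speaks of the shift alone and leaves open whether the continuum model is right; with 2.6 kcal/mol of margin on 3.1 kcal/mol, eight cases of ten share the sign of the shift, while its size runs from +1.7 kcal/mol to +5.7 kcal/mol. For the step at hand, 4.6 kcal/mol plus 3.1 kcal/mol gives 7.7 kcal/mol; the calculation in the conductor-like model of acetonitrile gives 6.3 kcal/mol, and that leaves 1.4 kcal/mol, inside the margin; without the 3.1 kcal/mol of the rule the gap is 1.7 kcal/mol.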